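Both members share one skeleton, drawn with labels for the hydroxy member as `O=[C:1](O)[CH:3]=[C:7]=[NH:4]` and for the methyl member as `C[C:1](=O)[CH:3]=[C:7]=[NH:4]`. In each reactant the carbonyl carbon C1 is bonded to C3, and C3 is the carbon terminus of a cumulated unit that runs through C7 to the nitrogen N4, which carries a hydrogen. In the products, `[CH:3]#[C:7][NH:4][C:1](=O)O` and `[CH:3]#[C:7][NH:4][C:1](C)=O`, the carbonyl carbon is attached to nitrogen. N4-C1 forms, C1-C3 breaks, and the four atoms C1, C3, C7 and N4 make up a ring of four atoms at the transition state. The single point of variation is the group on C1: a hydroxy group in one member and a methyl group in the other. It therefore sits directly on the atom that takes part in both the forming and the breaking bond.

The forecaster reasoned that the nitrogen lone pair would add to C1 much as a nucleophile adds to a carbonyl group. A hydroxy group was expected to donate electron density into the carbonyl and to make C1 a poorer electrophile. The forecaster argued that part of this stabilisation would be given up at a partly tetrahedral C1. The methyl group, in the forecaster's view, would donate only weakly, and the ketone carbon should then accept the nitrogen more willingly. The forecaster concluded that the methyl member would have the lower barrier, and it thought the gap would be of the size usual between a ketone and an acid toward nucleophilic attack.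

For the energies, barriers are counted from the reactant as the data set optimised it on its own; unless something else is named they are given in electronic energy, in the gas phase, at B3LYP-D3/TZVP. The energies are the RGD1 data set's own, at B3LYP-D3/TZVP; the set assigned each saddle point to its reaction with a trained classifier and reports no path followed from any of them at a DFT level; bond orders and charges are ours, at B3LYP-D3(BJ)/def2-SVP on the data set's geometries. On which member has which barrier: the blind forecast that the methyl member would have the lower barrier holds: the barrier in electronic energy at B3LYP-D3/TZVP in the gas phase (above the reactant as the data set optimised it on its own) for the hydroxy member, 90.7 kcal/mol, is higher than that for the methyl member, 71.6 kcal/mol. Set side by side, the barrier in electronic energy at B3LYP-D3/TZVP in the gas phase (above the reactant as the data set optimised it on its own) of the hydroxy member lies 19.1 kcal/mol above that of the methyl member. As to the size of that difference, the blind forecast of 3.0 kcal/mol for the gap by which the methyl member would lie below the other, both barriers taken in electronic energy at B3LYP-D3/TZVP in the gas phase (above the reactant as the data set optimised it on its own), came out 16.1 kcal/mol too small.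

The next question is what the two saddle points look like at the atom that bears the varied group. For this purpose the bond orders are of Wiberg's kind, in the IAO basis, at B3LYP-D3(BJ)/def2-SVP on the data set's geometries. The bond that C1 gives up and the bond that it takes on can be weighed against each other within each member: at the transition state of the hydroxy member, N4-C1 is less advanced than C1-C3, and at the transition state of the methyl member, C1-C3 is further along than N4-C1. Between the members, the two members are about the same in the N4-C1 distance, the C1-C3 distance, the share of its change in bond order that N4-C1 has made and the share of its change in bond order that C1-C3 has made, all at the transition state. On the position of the saddle point between the two sides, the transition state is central in both members. For the energy of the step as a whole, the reaction energy in electronic energy at B3LYP-D3/TZVP in the gas phase (between the molecules of the two sides, each as the data set optimised it on its own) for the hydroxy member, 16.7 kcal/mol, is higher than that for the methyl member, 13.5 kcal/mol.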